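`CO/[CH:4]=[CH:3]/[CH:6]=[CH2:7].COC[CH:2]=[O:8]`

Two bonds have to be made, C7-C2 and C4-O8, and the reaction as drawn is `CO/[CH:4]=[CH:3]/[CH:6]=[CH2:7].COC[CH:2]=[O:8]>>COC[C@@H:2]1[CH2:7][CH:6]=[CH:3][C@H:4](OC)[O:8]1`. As drawn, from left to right, this step is a hetero-Diels-Alder reaction of a diene with a heterodienophile. The diene `[CH2:7]=[CH:6]/[CH:3]=[CH:4]/OC` is a chain of four carbons, C4, C3, C6 and C7, with one double bond between C4 and C3 and another between C6 and C7. C4 carries a methoxy group and one hydrogen; C7 is a methylene end. The heterodienophile `COC[CH:2]=[O:8]` is an aldehyde: its carbonyl joins C2 to O8, and C2 carries one hydrogen and a methoxymethyl group. C7-C2 forms between the methylene end and the carbonyl carbon, and C4-O8 forms between the methoxy-bearing carbon and the carbonyl oxygen. C2-O8 drops to a single bond. C7-C6 and C3-C4 each drop to a single bond, and C6-C3 rises to a double bond. The product `COC[C@@H:2]1[CH2:7][CH:6]=[CH:3][C@H:4](OC)[O:8]1` has a new six-membered ring with O8 as its one oxygen, flanked by C2 and C4. Each of those two carbons is now a stereocentre as drawn, and C4 holds two oxygens, the methoxy oxygen and O8. The two barriers told here count from the separated molecules; in this class two molecules meet at the saddle point; all at B3LYP-D3(BJ)/def2-SVP, geometries and harmonic frequencies too, as ideal gases at 298.15 K and 1 atm each. To the electronic barrier are added the changes in zero-point energy and thermal enthalpy and the entropy term, which is minus the temperature times the change in entropy. This step's barrier: 13.8 kcal/mol in electronic energy, 29.0 kcal/mol in free energy; the correction is +15.2 kcal/mol. By itself the entropy term is +14.1 kcal/mol: two molecules that moved freely are one unit at the saddle point, and that motion is now vibration. Among 630 steps of this class the correction runs from +14.2 kcal/mol to +15.9 kcal/mol in four cases of five, with +15.1 kcal/mol as its median; the step told here lies inside that range. For a further step of the class: its electronic barrier plus 15.1 kcal/mol, margin 0.9 kcal/mol: enough in at least four of five counted steps. This step's own sum, 28.9 kcal/mol, misses the computed 29.0 kcal/mol by 0.1 kcal/mol: inside the margin.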